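On the left of `C[C:2](C)([CH2:6]C1OCCO1)[N+:5](=[O:3])[O-:7]>>C[C:2](C)=[CH:6]C1OCCO1.[N:5](=[O:3])[OH:7]`, a nitro group and two methyl groups sit on one carbon, and the carbon next to it bears a dioxolane ring.

As drawn, from left to right, this step is a five-centre loss of nitrous acid from a nitroalkane.

The reactant is one neutral molecule, and its nitro group is drawn with formal charges: plus on N5, minus on O7, with O3 as the doubly bonded oxygen. C2 is the carbon that bears this group and the two methyl groups, and it carries no hydrogen. C6 is a methylene carbon, and H6 is one of its two hydrogens. The ring is five-membered, with two oxygens and three carbons, and it is attached through the carbon between its two oxygens. In the reactant, the path of bonds from H6 to O7 runs through C6, C2 and N5.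

The product side holds two molecules. One is the alkene `C[C:2](C)=[CH:6]C1OCCO1`, in which C6-C2 rises to a double bond, with the two methyl groups at one end of it and the ring at the other. The second is nitrous acid, `[O:3]=[N:5][OH:7]`, and the former H6 stands on O7 there. Neither product carries a formal charge. On the product side H6-O7 is a new bond, while H6-C6 is lost and C2-N5 is lost.

A single level serves throughout, B3LYP-D3(BJ)/def2-SVP in the gas phase, for geometries and harmonic frequencies too; the class is one in which one molecule becomes two; for both reaction energies the reactant side's energy is taken off the product side's: a difference between the separate, relaxed molecules of the two sides.

For this step the calculation gives a reaction energy of 30.0 kcal/mol in electronic energy and of 25.3 kcal/mol with zero-point energy: its correction is -4.7 kcal/mol.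

The correction is a change in zero-point energy, the energy that every vibration keeps even at absolute zero: two molecules made from one have fewer vibrations together than the one had.

Over 8,900 computed steps of every class in which one molecule becomes two (up to 27 non-hydrogen atoms), the median of the corrections is -3.7 kcal/mol and four in five fall between -5.0 kcal/mol and -2.4 kcal/mol; without a class to go by, the rule by the count of molecules gives the estimate: the electronic reaction energy less 3.7 kcal/mol, with a margin of 1.3 kcal/mol.

Within the class, over 94 counted steps, the correction has its median at -4.4 kcal/mol; -4.7 kcal/mol to -3.8 kcal/mol holds four of five; this step lies at the lower end of that range.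

To estimate the reaction energy with zero-point energy of a further step of this class, take 4.4 kcal/mol off its electronic reaction energy and allow a margin of 0.6 kcal/mol, that range's farthest reach from its median, which covers at least four in five of the counted steps; the two margins come from how far the corrections scatter; the error of the level itself is in neither.

On this step, by the count of molecules alone, 30.0 kcal/mol less 3.7 kcal/mol gives 26.3 kcal/mol, which lies 1.0 kcal/mol from the computed 25.3 kcal/mol: inside the count's margin of 1.3 kcal/mol.

By the class's rule the estimate is 30.0 kcal/mol less 4.4 kcal/mol, or 25.6 kcal/mol: a gap of 0.3 kcal/mol to the computed 25.3 kcal/mol, inside that rule's margin of 0.6 kcal/mol; the nearer estimate is the class's.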